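Start with what is drawn. The reactant `C[N:2]([NH:5]N)[CH2:1][CH:6]=O` has a central nitrogen, N2, that carries three things: a methyl group, a hydrazine arm that begins at N5, and a methylene carbon, C1. C1 in turn bears the aldehyde carbon C6. N5 keeps one hydrogen and a terminal amino group. The products are `C[N:2]=[CH2:1]` and `N[NH:5][CH:6]=O`. To get there, N5-C6 forms, C1-C6 breaks and N2-N5 breaks, while C1-N2 rises to a double bond. The four reacting atoms N2, N5, C6 and C1 make up a ring of four atoms at the transition state.

What would one expect from these structures alone? The forecaster reasoned that C6 is the electrophilic site and that the lone pair on N5 could swing onto it. It reasoned that the new bond would have to be in place to a good extent for the nitrogen-nitrogen bond to loosen, and that the carbon-carbon bond would go at the end as the imine double bond appears. The new nitrogen-carbon bond was therefore expected to change ahead of the carbon-carbon bond. The forecaster pictured a path in two stages through a single saddle point, with addition on the way up, and it expected the double cleavage on the way down. The barrier should be raised by the four-centre geometry and by the disruption of the carbonyl pi bond, the forecaster argued, and it thought that the weak nitrogen-nitrogen bond and the lone pair on N2 would ease it somewhat. With the new bond mostly made and the breaking bonds still present, the saddle point should sit in the middle of the path.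

Now the path itself, from the reactant end. Two conventions are needed: the level is B3LYP-D3(BJ)/def2-SVP in the gas phase and the energies are given in electronic energy, unless something else is named; a barrier is counted from the minimum at the reactant end of the path. Also, by bond order is meant the Wiberg bond order in the IAO basis.

The place to look to begin with is the gap between N5 and the aldehyde carbon, alongside the two bonds that have to go. In the calculation, 25% into the stretch of the path in which the bonds change, the electronic energy at B3LYP-D3(BJ)/def2-SVP in the gas phase stands at 15.7 kcal/mol above the minimum at the reactant end of the path; N5-C6 is 1.90 Å long (bond order 0.35), C1-C6 is 1.56 Å long (0.93), N2-N5 is 1.47 Å long (0.96).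

How high is the top? The path's summit amounts to a barrier of 50.1 kcal/mol in electronic energy above the minimum at the reactant end of the path at B3LYP-D3(BJ)/def2-SVP in the gas phase. A second level on the same geometries gives a barrier of 55.6 kcal/mol in electronic energy above the minimum at the reactant end of the path at ωB97M-V/def2-TZVP//B3LYP-D3(BJ)/def2-SVP in the gas phase. On the height, the blind forecast of 39.0 kcal/mol for the barrier in electronic energy above the minimum at the reactant end of the path at B3LYP-D3(BJ)/def2-SVP in the gas phase was 11.1 kcal/mol too low.

Where on the path does that summit stand? The transition state lies at 58% of the stretch of the path in which the bonds change. The blind forecast that the transition state would be central holds: judged by how far the bond changes have come, the transition state is central.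

Beyond the summit, the thing to watch is what remains of the two ring bonds that are being given up, and how the link from N5 to C6 stands beside them. Here 74% into the stretch of the path in which the bonds change, the electronic energy at B3LYP-D3(BJ)/def2-SVP in the gas phase stands at 35.4 kcal/mol above the minimum at the reactant end of the path; N5-C6 is 1.49 Å long (bond order 0.91), C1-C6 is 1.99 Å long (0.25), N2-N5 is 2.13 Å long (0.12).

Which of the bonds at C6 moves ahead of the other? The computed midpoints speak to that: N5-C6 is half changed at 46% of the stretch of the path in which the bonds change, and C1-C6 is half changed at 65% of that stretch. Turning to the sequence: the blind forecast that N5-C6 would change before C1-C6 along the path holds: along the path N5-C6 changes before C1-C6.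

That leaves the question of whether these changes come as separate episodes. As for the shape of the path, the forecast that the path would run in two stages does not hold: along the path the bonds change in one stage.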